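`C[C:8]#[N+:2][C-:1](c1c(F)c(F)c(F)c(F)c1F)[CH:4]=[CH2:3]`

A pentafluorophenyl ring sits on C1 and a methyl group on C8 in the step drawn as `C[C:8]#[N+:2][C-:1](c1c(F)c(F)c(F)c(F)c1F)[CH:4]=[CH2:3]>>C[C:8]1=[N:2][C:1](c2c(F)c(F)c(F)c(F)c2F)=[CH:4][CH2:3]1`. As drawn, from left to right, this step is a 1,5-electrocyclisation of a C-vinyl nitrile ylide. The reactant is an open chain of five atoms, running C3, C4, C1, N2, C8, with a carbon-carbon double bond between C3 and C4 at one end and a carbon-nitrogen triple bond between C8 and N2 at the other. It carries two formal charges, plus on N2 and minus on C1. The aryl ring on C1 bears a fluorine on each of its five free positions, C4 bears one hydrogen and C3 bears two. The new bond is C8-C3: it joins the two ends of the chain, and a ring closes. The product is a five-membered ring of four carbons and one nitrogen, N2, and it carries no formal charge as drawn. Within that ring C8-N2 drops to a double bond, from the triple bond of the reactant. C1-C4 rises to a double bond, and C4-C3 drops to a single bond. The drawing shows no bond lost outright. C3, a methylene carbon on both sides, is the one ring atom in the product with no double bond. A single level serves throughout, B3LYP-D3(BJ)/def2-SVP in the gas phase, for geometries and harmonic frequencies too; in this class one molecule becomes another; a reaction energy here is the product side's energy less the reactant side's, taken between the reactant and the product, each at its lowest located minimum. A correction of +1.9 kcal/mol leads from this step's reaction energy of -41.8 kcal/mol in electronic energy to -39.9 kcal/mol with zero-point energy. Zero-point energy is what vibrations hold even at absolute zero; as many molecules leave as entered, and what changes is how stiff the vibrations are. Over 14,077 computed steps of every class in which one molecule becomes another (up to 26 non-hydrogen atoms), 0.0 kcal/mol is the median correction, and from -0.9 kcal/mol to +1.8 kcal/mol lie four in five; without a class to go by, the estimate is the electronic reaction energy itself, give or take 1.8 kcal/mol. Among 99 counted steps of this class the median correction is +1.9 kcal/mol; +1.6 kcal/mol to +2.1 kcal/mol holds four in five; this step lies inside that range. Knowing the class sharpens the estimate: add 1.9 kcal/mol to the electronic reaction energy of a further step to reach the one with zero-point energy, margin 0.3 kcal/mol (how far that range reaches from its median); the two margins come from how far the corrections scatter; the error of the level itself is in neither. This step by the coarser rule: -41.8 kcal/mol unchanged, against -39.9 kcal/mol from the calculation, a gap of 1.9 kcal/mol, outside that rule's margin of 1.8 kcal/mol. With the class's median, -41.8 kcal/mol plus 1.9 kcal/mol, the estimate for this step, -39.9 kcal/mol, meets the computed value to the tenth; the nearer estimate is the class's. This step's electronic reaction energy is better taken from ωB97M-V/def2-TZVP, which on the same geometries gives -51.7 kcal/mol.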